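The two partners are `N[C:7](N)=[N:9]O` and `C[CH2:6][CH3:5]`. In the first, C7 carries two amino groups and is joined by a double bond to N9, which bears a hydroxyl group. In the second, C6 is the middle carbon of a three-carbon chain, with a methyl group on one side and C5, itself a methyl carbon, on the other. H6 sits on C6 and H5 sits on C5. The products are `C[CH:6]=[CH2:5]` and `N[CH:7](N)[NH:9]O`. Reading one side against the other gives the list of changes. C6-H6 breaks and C5-H5 breaks. H6-C7 forms and H5-N9 forms. C6-C5 rises to a double bond, and C7-N9 drops to a single bond. The six reacting atoms H6, C6, C5, H5, N9 and C7 can be linked into one ring, and that is the ring of six atoms at the transition state.

From the structures alone, a forecaster expected all four bonds to hydrogen to change within this single ring, without an intermediate, so that the path would run in one stage. The forecaster reasoned that taking two hydrogens out of an alkane costs energy and that the two amino groups on C7 would lose their delocalisation into the double bond once C7 is saturated. The step should therefore be uphill, and the transition state was expected to lie late. The forecaster pictured H6 as a hydride-like hydrogen that C7 would accept reluctantly. It reasoned that H5 would travel as a proton-like hydrogen to a basic N9, so that H5-N9 should develop before H6-C7. The barrier was expected to be very high.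

Two conventions are needed for the path: by bond order is meant the Wiberg bond order in the IAO basis, and the level is B3LYP-D3(BJ)/def2-SVP in the gas phase and the energies are given in electronic energy, unless something else is named; a barrier is counted from the complex of the two partners. At the reactant end of the stretch the things to look at are the two contacts between the partners and the two bonds to hydrogen in propane: 1% into the stretch of the path in which the bonds change, the electronic energy at B3LYP-D3(BJ)/def2-SVP in the gas phase stands at 24.8 kcal/mol above the complex of the two partners; H6-C7 is 1.89 Å long (bond order 0.04), H5-N9 is 1.81 Å long (0.07), C6-H6 is 1.08 Å long (0.91), C5-H5 is 1.09 Å long (0.89). Where does the top of the profile stand on this stretch? In the calculation the transition state lies at 51% of the stretch of the path in which the bonds change. On that position, the blind forecast that the transition state would be late does not hold: judged by how far the bond changes have come, the transition state is central. The structure at the top is described by the same four bonds: 51% into the stretch of the path in which the bonds change, the electronic energy at B3LYP-D3(BJ)/def2-SVP in the gas phase stands at 68.7 kcal/mol above the complex of the two partners; H6-C7 is 1.35 Å long (bond order 0.46), H5-N9 is 1.23 Å long (0.56), C6-H6 is 1.36 Å long (0.46), C5-H5 is 1.48 Å long (0.36). The climb to it comes out as a barrier of 68.7 kcal/mol in electronic energy above the complex of the two partners at B3LYP-D3(BJ)/def2-SVP in the gas phase; a single-point energy on the same geometry gives a barrier of 74.1 kcal/mol in electronic energy above the complex of the two partners at ωB97M-V/def2-TZVP//B3LYP-D3(BJ)/def2-SVP in the gas phase. The blind forecast of 55.0 kcal/mol for the barrier in electronic energy above the complex of the two partners at B3LYP-D3(BJ)/def2-SVP in the gas phase came out 13.7 kcal/mol too low.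

Next comes the question of sequence between the two new bonds. For the bond to carbon, H6-C7 reaches half of its change at 51% of the stretch of the path in which the bonds change; for the bond to nitrogen, H5-N9 reaches half of its change at 47% of that stretch. The sequence: the blind forecast that H5-N9 would change before H6-C7 along the path does not hold: along the path H5-N9 and H6-C7 change together. Beyond the top, the point to inspect is where H6 and H5 stand between their old and new partners: 76% into the stretch of the path in which the bonds change, the electronic energy at B3LYP-D3(BJ)/def2-SVP in the gas phase stands at 55.1 kcal/mol above the complex of the two partners; H6-C7 is 1.12 Å long (bond order 0.80), H5-N9 is 1.04 Å long (0.83), C6-H6 is 1.66 Å long (0.12), C5-H5 is 1.80 Å long (0.08). As to the number of stages, the blind forecast that the path would run in one stage holds: the path has a single stage.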